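`COC(=O)[CH:6]=[N+:9]=[N-:1].C1CC[C:8](=[S:3])C1`

Question: what does this step do at its reacting atoms, and how high is its barrier?

The bonds change in a ring of five reacting atoms at the saddle point, C6, N9, N1, C8 and S3, in the reaction `COC(=O)[CH:6]=[N+:9]=[N-:1].C1CC[C:8](=[S:3])C1>>COC(=O)[C@H:6]1[N:9]=[N:1][C:8]2(CCCC2)[S:3]1`. The step drawn here, read from left to right, is a 1,3-dipolar cycloaddition of a diazo compound to a thiocarbonyl group.

Methyl diazoacetate carries an ester group and one hydrogen on C6, which is double-bonded to N9. N9 bears the formal positive charge and the terminal nitrogen N1 the formal negative charge. Cyclopentanethione is a ring of five carbons, and its member C8 is double-bonded to S3. Two bonds form: C6-S3 joins the diazo carbon to the sulfur, and N1-C8 joins the terminal nitrogen to the thiocarbonyl carbon. C6-N9 drops to a single bond, and S3-C8 drops to a single bond. The product has a new ring and no formal charges. C8 is now a spiro centre bearing S3, N1 and two methylene groups of the carbocycle, while C6 is a stereocentre bearing the ester group, a hydrogen, S3 and N9.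

The two barriers are taken from the separated molecules; one level serves throughout, B3LYP-D3(BJ)/def2-SVP in the gas phase, for geometries and harmonic frequencies too; in this class two molecules meet at the saddle point. No vibration is ever at rest; what all of them keep at absolute zero is the zero-point energy, and its change enters the barrier. The electronic barrier of this step, 7.1 kcal/mol, becomes 8.3 kcal/mol with zero-point energy: the correction amounts to +1.2 kcal/mol. Four in five of 44 counted steps of the class show a correction from +1.0 kcal/mol to +1.8 kcal/mol, median +1.4 kcal/mol; this step's correction lies inside that range. With 1.4 kcal/mol added, the electronic barrier met the barrier with zero-point energy within 0.4 kcal/mol in at least four of five counted steps; the same serves for a further step of the class. On this step the rule predicts 8.5 kcal/mol, the calculation finds 8.3 kcal/mol, 0.2 kcal/mol away, inside the margin.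

How often such an estimate holds was counted on some computed cases of the class; for further cases it may hold less often.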